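The bonds to be made and changed can be read from the reaction as drawn, `Cl[C:7]#[N+:8][O-:6].[CH2:4]=[S:3]>>Cl[C:7]1=[N:8][O:6][CH2:4][S:3]1`. Two new bonds form, C7-S3 and O6-C4, and each joins an atom of one molecule to an atom of the other. The step drawn here, read from left to right, is a 1,3-dipolar cycloaddition of a nitrile oxide to a thiocarbonyl group.

The nitrile oxide, `Cl[C:7]#[N+:8][O-:6]`, is an open chain: a chlorine atom sits on C7, C7 is triply bonded to N8, and N8 carries O6 through a single bond. As drawn, N8 bears a formal positive charge and O6 a formal negative charge, while C7 and its chlorine bear none. The three reacting atoms of this molecule run C7, N8, O6, with N8 in the middle and C7 and O6 at the two ends. The chlorine is the one substituent on this chain, and it stands directly on the reacting atom C7. O6 is terminal and carries no group.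

The thiocarbonyl partner, `[CH2:4]=[S:3]`, is thioformaldehyde, the plainest member of its kind. Its C4 is a methylene end, double-bonded to S3 and bearing two hydrogen atoms. S3 is terminal and bears nothing beyond C4. Neither reacting atom of this molecule carries a group other than those hydrogens, and neither carries a formal charge.

Of the two ways in which the ends can be paired, the one drawn links the sulfur S3 to the chlorine-bearing carbon C7 and the methylene carbon C4 to the oxygen O6. In the product, `Cl[C:7]1=[N:8][O:6][CH2:4][S:3]1`, C7-S3 and O6-C4 are new single bonds, and they close a five-membered ring that runs C7, N8, O6, C4, S3. C7-N8 drops to a double bond, and S3-C4 drops to a single bond. The formal charges on N8 and O6 are gone from the drawn product. C7 keeps its chlorine and is now a ring carbon bonded to N8 and S3. C4 keeps both hydrogens and now stands as a methylene link between O6 and S3. At the saddle point the reacting atoms C7, N8, O6, C4 and S3 form a ring of five atoms.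

How far a bond has come means the share that it has made of its change in Wiberg bond order between the path's two ends; energies are electronic, at B3LYP-D3(BJ)/def2-SVP, in the gas phase, counted from the complex of the two partners. The step has a barrier of 1.8 kcal/mol and a reaction energy of -45.3 kcal/mol. The saddle point has C7-S3 at 2.58 Å (bond order 0.19) and O6-C4 at 2.40 Å (bond order 0.19). On the mean the two forming bonds have come 16% of their way at the saddle point; the 64 steps of its class computed alike show a median of 23%, eight of ten between 18% and 24%: this step lies under the lower end of that span. Of these steps the half with a reaction energy of -35.4 kcal/mol or under has its saddle points at a median of 20%, the other half at 24%: in this class the bonds have come less far at the saddle points of the more downhill steps; this step is of the more downhill half. Three classes, computed alike and ordered by their median reaction energies, each with that median and, behind it, the median of how far the bonds have come at its saddle points: this step's own class, 64 steps: -35.4 kcal/mol, 23%; 202 steps of the kind a 1,3-dipolar cycloaddition of an azimine to an alkene: -29.3 kcal/mol, 39%; 494 steps of the kind a retro-hetero-Diels-Alder loss of carbon dioxide from a 3,6-dihydro-2-pyranone to a diene: -0.4 kcal/mol, 53%. A next step of this step's class has 5 points to allow for around the class's median: eight of ten or more of its steps keep within that; less far the more downhill that next step is. For steps of this kind the more reliable ωB97M-V/def2-TZVP puts the reaction energy about 10 kcal/mol lower than B3LYP-D3(BJ)/def2-SVP does, which would make it about -55 kcal/mol for this step. At ωB97M-V/def2-TZVP the median reaction energy for this step's class would be about -45 kcal/mol in place of -35.4 kcal/mol.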